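Exam question: in the step below, which bonds change, between which labelled atoms, and what barrier does the calculation give for it?

Reading `COC(=O)c1ccc(/[CH:2]=[CH:4]\[CH2:8][N:1]=[N+:5]=[N-:3])cc1>>COC(=O)c1ccc([C@H:2]([CH:4]=[CH2:8])[N:3]=[N+:5]=[N-:1])cc1` from the left, C2 is an alkene carbon bearing one hydrogen and a benzene ring, and that ring carries a methyl ester group para to C2. Its partner in the double bond, C4, bears one hydrogen and is joined by a single bond to C8. C8 is a methylene carbon that holds the azide group through N1. The azide is a chain of three nitrogens, N1, N5 and N3, with a positive formal charge on the central N5 and a negative formal charge on the terminal N3. The double bond is drawn cis, with the benzene ring on C2 and C8 on C4 on the same side. As drawn, from left to right, this step is a [3,3]-sigmatropic shift of an allylic azide (Winstein rearrangement).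

The new bond N3-C2 forms between the terminal nitrogen of the azide and the carbon that bears the benzene ring. At the other end of the chain, N1-C8 breaks. C8-C4 rises to a double bond, and C4-C2 drops to a single bond. In the product, `[CH2:8]=[CH:4][C@H:2]([N:3]=[N+:5]=[N-:1])c1ccc(C(=O)OC)cc1`, C2 is a stereocentre bearing the azide through N3, C4 and C8 form a vinyl group with C8 as its methylene end, and the negative formal charge stands on N1, now the terminal nitrogen.

Both barriers are electronic energies in the gas phase, counted from the reactant at its lowest located minimum, on geometries from B3LYP-D3(BJ)/def2-SVP. From B3LYP-D3(BJ)/def2-SVP to B3LYP-D3(BJ)/def2-TZVP this step's barrier goes from 26.6 kcal/mol to 24.1 kcal/mol: by -2.5 kcal/mol. Over 71 steps of the class, computed alike, that change has a median of -2.2 kcal/mol; its middle eight tenths run from -2.6 kcal/mol to -1.6 kcal/mol: this step lies inside that span. Take the barrier at B3LYP-D3(BJ)/def2-SVP of a next step computed alike and add the median of its class; the barrier at B3LYP-D3(BJ)/def2-TZVP should lie within 0.6 kcal/mol of that: of the steps counted, eight of ten or more bear that out. If nothing is added, this step's barrier at B3LYP-D3(BJ)/def2-SVP is 2.5 kcal/mol off the one at B3LYP-D3(BJ)/def2-TZVP; the sum with the median, 24.4 kcal/mol, is 0.3 kcal/mol off, within the allowance. None of the 71 steps counted is this step.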